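`C[Si](C)(C)[CH:6]=[N+:2]=[N-:3].C[C:8]#[C:7]Br>>C[Si](C)(C)[C@H:6]1[N:2]=[N:3][C:7](Br)=[C:8]1C`

`COC(=O)[CH:6]=[N+:2]=[N-:3].C[C:8]#[C:7]Br>>COC(=O)[C@@H:6]1[N:2]=[N:3][C:7](Br)=[C:8]1C`

The pair shown is made of two reactions of a single class: from left to right as drawn, a 1,3-dipolar cycloaddition of a diazo compound to an alkyne each time.

The single change between the two structures is the group on C6: a trimethylsilyl group in the trimethylsilyl member, a methoxycarbonyl group in the methoxycarbonyl member. On the left-hand side of each reaction stand two separate molecules. One is the diazo compound, a chain of C6, N2 and N3 with the changed group and one hydrogen on C6, a positive formal charge on N2 and a negative one on N3. The other is the alkyne, with a methyl group on C8 and a bromine atom on C7. On the right-hand side stands one molecule without formal charges, a five-membered ring of C6, N2, N3, C7 and C8. This ring has two bonds that the left-hand side lacks: C6-C8 and N3-C7. No bond is gone. C6-N2 drops to a single bond, and C8-C7, a triple bond on the left-hand side, is a double bond on the right-hand side. On both sides of both reactions the changed group is bonded directly to C6, through silicon in the trimethylsilyl member and through the carbonyl carbon in the methoxycarbonyl member. C6 is an atom whose bonds change: it is one end of C6-C8 and of C6-N2.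

The same structures, those optimised in the gas phase, are used in both media; which member has the lower, that is the more negative, reaction energy is said only for differences above 1.0 kcal/mol; only the medium changes; the reaction energies stay electronic and at B3LYP-D3(BJ)/def2-SVP; either member's reaction energy is a difference between the separate, relaxed molecules of the two sides: right-hand side less left-hand side. The reaction energies in the gas phase are -59.1 kcal/mol (the trimethylsilyl member) and -48.8 kcal/mol (the methoxycarbonyl member), so that the trimethylsilyl member lies 10.3 kcal/mol lower. Taken in a conductor-like polarizable continuum model of acetonitrile, the reaction energy is -62.3 kcal/mol in the trimethylsilyl member's case and -50.0 kcal/mol in the methoxycarbonyl member's; the two differ by 12.3 kcal/mol, with the trimethylsilyl member the lower. Run the methoxycarbonyl member's reaction forwards and the trimethylsilyl member's backwards, on paper: the energy of that exchange is the methoxycarbonyl member's reaction energy less the trimethylsilyl member's. The trimethylsilyl member's reaction energy shifts by -3.2 kcal/mol between the gas phase and the conductor-like model of acetonitrile; the methoxycarbonyl member's shifts by -1.2 kcal/mol; the difference was +10.3 kcal/mol and becomes +12.3 kcal/mol: a change of 2.0 kcal/mol. In this class, where 329 pairs of 315 reactions are counted, this change of medium shifts a reaction energy by 1.0 kcal/mol and the difference within a pair by 0.6 kcal/mol, median sizes; in eight pairs out of ten the difference changes by at most 1.6 kcal/mol; a lower member is named in the gas phase in 261 pairs; in the conductor-like model of acetonitrile that member stays lower in 227, gives way in none, and the call is too close in 34; this pair was itself counted. For one more pair from the class, take the difference as it stands in the gas phase and use that value in the conductor-like model of acetonitrile: eight pairs out of ten stay within 1.6 kcal/mol; in 227 of the 261 ranked pairs the lower member stays the same; one reaction energy alone shifts by 1.0 kcal/mol in the median, more than the 0.6 kcal/mol of a difference but short of double; the accuracy of the continuum model is not what these counts test. Held against that rule, this pair's difference changes by 2.0 kcal/mol, outside the rule's 1.6 kcal/mol; the trimethylsilyl member stays the lower member, in the gas phase and in the conductor-like model of acetonitrile.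

How often such an estimate holds was counted on some computed cases of the class; for further cases it may hold less often.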